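Two bonds have to be made in `Fc1ccccc1[C:4]#[N+:9][S-:5].CCO[C:2]#[CH:6]>>CCO[c:2]1[s:5][n:9][c:4](-c2ccccc2F)[cH:6]1`: C4-C6 and S5-C2. No bond is drawn as breaking outright. C4-N9 and C6-C2 are triple bonds on the left and ring bonds on the right. On the left, S5 carries the negative formal charge and N9 the positive one. C2 bears the ethoxy group, C6 its hydrogen and C4 the fluorophenyl group. Read around the product, S5, N9, C4, C6 and C2 make up a five-membered ring.

The step drawn here, read from left to right, is a 1,3-dipolar cycloaddition of a nitrile sulfide to an alkyne.

What has to be known before any barrier means anything? Where the structures came from, for a start. The saddle point and the minima on both sides were optimised at B3LYP-D3(BJ)/def2-SVP, and every other level here is a single point on those geometries. That leaves three open questions. How high is the barrier at the geometry's own level? What does each of the other levels give? And how far does each of those numbers lie from the first?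

One convention is needed now: energies are given in electronic energy at B3LYP-D3(BJ)/def2-SVP in the gas phase, unless something else is named, and a barrier is counted from the separated molecules. The geometry's own level gives a barrier of 8.2 kcal/mol in electronic energy above the separated molecules at B3LYP-D3(BJ)/def2-SVP in the gas phase.

That is one number at one level, and a sceptic asks for the others. Take B3LYP-D3(BJ)/def2-TZVP next, with the basis set changed and the geometries kept. The calculation finds a barrier of 10.2 kcal/mol in electronic energy above the separated molecules at B3LYP-D3(BJ)/def2-TZVP//B3LYP-D3(BJ)/def2-SVP in the gas phase.

Then come M06-2X/6-31G(d) and M06-2X/def2-TZVP, one basis set after the other. The first of this pair carries a barrier of 11.5 kcal/mol in electronic energy above the separated molecules at M06-2X/6-31G(d)//B3LYP-D3(BJ)/def2-SVP in the gas phase. The second carries a barrier of 13.1 kcal/mol in electronic energy above the separated molecules at M06-2X/def2-TZVP//B3LYP-D3(BJ)/def2-SVP in the gas phase.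

One name remains to be checked, ωB97M-V/def2-TZVP. Its single point yields a barrier of 11.2 kcal/mol in electronic energy above the separated molecules at ωB97M-V/def2-TZVP//B3LYP-D3(BJ)/def2-SVP in the gas phase.

Now the two ends of the path. What separates the reactants from the product, and does that number depend on the level as well? The geometry's own level has a reaction energy of -87.1 kcal/mol in electronic energy between the separate, relaxed molecules of the two sides at B3LYP-D3(BJ)/def2-SVP in the gas phase. With the basis set changed, the step shows a reaction energy of -83.7 kcal/mol in electronic energy between the separate, relaxed molecules of the two sides at B3LYP-D3(BJ)/def2-TZVP//B3LYP-D3(BJ)/def2-SVP in the gas phase. The next pair of levels gives a reaction energy of -90.3 kcal/mol in electronic energy between the separate, relaxed molecules of the two sides at M06-2X/6-31G(d)//B3LYP-D3(BJ)/def2-SVP in the gas phase, and then a reaction energy of -86.3 kcal/mol in electronic energy between the separate, relaxed molecules of the two sides at M06-2X/def2-TZVP//B3LYP-D3(BJ)/def2-SVP in the gas phase. The remaining level has a reaction energy of -93.6 kcal/mol in electronic energy between the separate, relaxed molecules of the two sides at ωB97M-V/def2-TZVP//B3LYP-D3(BJ)/def2-SVP in the gas phase.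

Back to the saddle point, and to the last question: how large is each gap, measured against the geometry's own level? Begin with the change of basis set alone. Going from B3LYP-D3(BJ)/def2-SVP to B3LYP-D3(BJ)/def2-TZVP//B3LYP-D3(BJ)/def2-SVP, in electronic energy in the gas phase, raises the barrier, counted from the separated molecules, by 2.0 kcal/mol.

What about the next level in the list, and its partner with the other basis set? Going from B3LYP-D3(BJ)/def2-SVP to M06-2X/6-31G(d)//B3LYP-D3(BJ)/def2-SVP, in electronic energy in the gas phase, raises the barrier, counted from the separated molecules, by 3.2 kcal/mol. Going from B3LYP-D3(BJ)/def2-SVP to M06-2X/def2-TZVP//B3LYP-D3(BJ)/def2-SVP, in electronic energy in the gas phase, raises the barrier, counted from the separated molecules, by 4.9 kcal/mol.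

One comparison is still open. Going from B3LYP-D3(BJ)/def2-SVP to ωB97M-V/def2-TZVP//B3LYP-D3(BJ)/def2-SVP, in electronic energy in the gas phase, raises the barrier, counted from the separated molecules, by 2.9 kcal/mol.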